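I start at the reactant end, with every bond as drawn. The step I have to follow is `Clc1ccc([C:2]#[N+:6][S-:5])cc1.CC[C:8]#[CH:4]>>CC[c:8]1[s:5][n:6][c:2](-c2ccc(Cl)cc2)[cH:4]1`. As drawn, from left to right, this step is a 1,3-dipolar cycloaddition of a nitrile sulfide to an alkyne.

I take the left side first. In `[S-:5][N+:6]#[C:2]c1ccc(Cl)cc1` a benzene ring carries a chlorine atom and, across the ring from it, C2. C2 is triple-bonded to N6. N6 carries a formal positive charge and stands between C2 and S5. S5 carries a formal negative charge and has one bond, to N6. The partner `[CH:4]#[C:8]CC` is an alkyne with a terminal carbon. C4 carries a hydrogen, C8 carries the ethyl group, and C4 and C8 share the triple bond. No bond joins the two molecules yet.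

Now the right side. `CC[c:8]1[cH:4][c:2](-c2ccc(Cl)cc2)[n:6][s:5]1` holds a five-membered ring with one sulfur and one nitrogen. Going round it, I read S5, N6, C2, C4, C8 and back to S5. The chlorophenyl group stays on C2, the hydrogen on C4 and the ethyl group on C8. Two bonds form: C2-C4 and S5-C8. C2 now has N6, C4 and the chlorophenyl group as neighbours. S5 now has N6 and C8 as neighbours. C2-N6 and C4-C8 remain as ring bonds.

The drawing gives me the atoms and nothing on the energies. I fix my terms for the calculation. Energies are given in electronic energy at B3LYP-D3(BJ)/def2-SVP in the gas phase, unless something else is named, and a barrier is counted from the complex of the two partners. By bond order is meant the Wiberg bond order in the IAO basis, by charge the IAO charge.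

I go along the path from the reactant side. Where does the transition state lie? The transition state comes at 21% of the stretch of the path in which the bonds change. I stay at that point and look at C2-C4 and S5-C8. At 21% of the stretch of the path in which the bonds change the electronic energy at B3LYP-D3(BJ)/def2-SVP in the gas phase is 14.0 kcal/mol above the complex of the two partners, with C2-C4 at 2.26 Å (bond order 0.25), S5-C8 at 2.82 Å (0.20). How high is this transition state? The calculation finds a barrier of 14.0 kcal/mol in electronic energy above the complex of the two partners at B3LYP-D3(BJ)/def2-SVP in the gas phase. Beside it stands a barrier of 16.7 kcal/mol in electronic energy above the complex of the two partners at ωB97M-V/def2-TZVP//B3LYP-D3(BJ)/def2-SVP in the gas phase. Judged by how far the bond changes have come, the transition state is early.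

I still owe the sequence of the two new bonds. Do C2-C4 and S5-C8 change together or one after the other? C2-C4 reaches half of its change at 40% of the stretch of the path in which the bonds change, and S5-C8 reaches half of its change at 48% of that stretch. Along the path the bonds change in one stage.

I move on along the path and check C2-C4 and S5-C8 once more. At 77% of the stretch of the path in which the bonds change the electronic energy at B3LYP-D3(BJ)/def2-SVP in the gas phase is 36.7 kcal/mol below the complex of the two partners, with C2-C4 at 1.52 Å (bond order 1.08), S5-C8 at 2.21 Å (0.90). The point at 77% of that stretch is not the path's end: its energy stands 36.9 kcal/mol above the minimum at the product end of the path. The step has a -73.6 kcal/mol reaction energy in electronic energy between the minima at the two ends of the path at B3LYP-D3(BJ)/def2-SVP in the gas phase.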